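`c1csc([C:4]#[N+:8][O-:5])c1.c1cc([CH:7]=[CH2:3])co1`

Five atoms, C4, N8, O5, C7 and C3, make up the ring in which the bonds change in `c1csc([C:4]#[N+:8][O-:5])c1.c1cc([CH:7]=[CH2:3])co1>>c1csc([C:4]2=[N:8][O:5][C@@H:7](c3ccoc3)[CH2:3]2)c1`. The step drawn here, read from left to right, is a 1,3-dipolar cycloaddition of a nitrile oxide to an alkene. C4 carries the thiophene ring and is bonded to N8, which bears O5; the vinyl group on the furan ring supplies C7 and its methylene end C3. Two bonds form: C4-C3 joins the two carbon ends, and O5-C7 joins the oxygen to the carbon that bears the furan ring. C3-C7 drops to a single bond. C4-N8 is drawn triple on the left and double on the right, and the product carries no formal charge on N8 or O5.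

How high is the saddle point on the way from the two molecules to this ring? How many numbers can that height take for one and the same structure, and how far apart do they lie? For the answers, the level is ωB97M-V/def2-TZVP//B3LYP-D3(BJ)/def2-SVP in the gas phase, the energies are given in electronic energy and a barrier is counted from the separated molecules, unless something else is named. The starting figure for this saddle point is then a 12.6 kcal/mol barrier above the separated molecules, in electronic energy at ωB97M-V/def2-TZVP//B3LYP-D3(BJ)/def2-SVP in the gas phase.

The kinds of energy now follow one another on the same structures. Next comes a 13.2 kcal/mol barrier above the separated molecules, in electronic energy with zero-point energy at ωB97M-V/def2-TZVP//B3LYP-D3(BJ)/def2-SVP in the gas phase. The step to thermal terms leads to a 12.9 kcal/mol barrier above the separated molecules, in enthalpy at ωB97M-V/def2-TZVP//B3LYP-D3(BJ)/def2-SVP in the gas phase.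

The free energy of activation is the Gibbs energy of the transition state minus that of the reactants in their chosen standard state. The calculation puts the first such value at a 25.0 kcal/mol barrier above the separated molecules, in free energy (harmonic, 1 atm) at ωB97M-V/def2-TZVP//B3LYP-D3(BJ)/def2-SVP in the gas phase. A switch of standard state leads to a 23.1 kcal/mol barrier above the separated molecules, in free energy (harmonic, 1 M) at ωB97M-V/def2-TZVP//B3LYP-D3(BJ)/def2-SVP in the gas phase. A separate treatment of the low modes leads to a 26.6 kcal/mol barrier above the separated molecules, in free energy (low modes after Grimme, 1 atm) at ωB97M-V/def2-TZVP//B3LYP-D3(BJ)/def2-SVP in the gas phase. With the standard state switched once again, the value stands at a 24.7 kcal/mol barrier above the separated molecules, in free energy (low modes after Grimme, 1 M) at ωB97M-V/def2-TZVP//B3LYP-D3(BJ)/def2-SVP in the gas phase. The comparison with the bare electronic barrier also exists at the level of the geometry: at B3LYP-D3(BJ)/def2-SVP in the gas phase, free energy (harmonic, 1 atm) in place of electronic energy raises the barrier, counted from the separated molecules, by 12.4 kcal/mol. Likewise, at B3LYP-D3(BJ)/def2-SVP in the gas phase, free energy (low modes after Grimme, 1 atm) in place of electronic energy raises the barrier, counted from the separated molecules, by 14.0 kcal/mol.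

The structures now stay fixed, and the method for the energy varies. Keeping the structures of the saddle point and of the minima on both sides as B3LYP-D3(BJ)/def2-SVP gave them, the barrier in electronic energy above the separated molecules in the gas phase is 7.8 kcal/mol at B3LYP-D3(BJ)/def2-SVP, 6.0 kcal/mol at B3LYP-D3(BJ)/6-31G(d), 15.3 kcal/mol at M06-2X/def2-TZVP, 9.7 kcal/mol at PBE0-D3(BJ)/def2-TZVP and 12.6 kcal/mol at ωB97M-V/def2-TZVP. Read as shifts, from B3LYP-D3(BJ)/def2-SVP to B3LYP-D3(BJ)/6-31G(d)//B3LYP-D3(BJ)/def2-SVP the barrier, counted from the separated molecules, falls by 1.8 kcal/mol; both barriers are in electronic energy in the gas phase. On the same reckoning, from B3LYP-D3(BJ)/def2-SVP to PBE0-D3(BJ)/def2-TZVP//B3LYP-D3(BJ)/def2-SVP the barrier, counted from the separated molecules, rises by 1.9 kcal/mol; both barriers are in electronic energy in the gas phase. Last in this series, from B3LYP-D3(BJ)/def2-SVP to M06-2X/def2-TZVP//B3LYP-D3(BJ)/def2-SVP the barrier, counted from the separated molecules, rises by 7.5 kcal/mol; both barriers are in electronic energy in the gas phase.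

The path ends at the product ring. The step has a reaction energy of -43.3 kcal/mol between the minima at the two ends of the path, in electronic energy at ωB97M-V/def2-TZVP//B3LYP-D3(BJ)/def2-SVP in the gas phase. The same path also shows a reaction energy of -33.0 kcal/mol between the minima at the two ends of the path, in electronic energy at B3LYP-D3(BJ)/def2-SVP in the gas phase.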